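`O=C1CC[N+:4](=[CH2:9])[N-:3]1.CCC[CH:8]=[CH2:6]`

Look at C8: that is where the two reactions differ, and nowhere else. In one member C8 carries a propyl group, in the other a dimethylcarbamoyl group. Here is the propyl alkene, `CCC[CH:8]=[CH2:6]`, and here the dimethylcarbamoyl alkene, `CN(C)C(=O)[CH:8]=[CH2:6]`. Both meet the same dipole, `O=C1CC[N+:4](=[CH2:9])[N-:3]1`, with a positive charge drawn on N4 and a negative one on N3.

Now read the two reactions as drawn: `O=C1CC[N+:4](=[CH2:9])[N-:3]1.CCC[CH:8]=[CH2:6]>>CCC[C@@H:8]1[CH2:9][N:4]2CCC(=O)[N:3]2[CH2:6]1` and `O=C1CC[N+:4](=[CH2:9])[N-:3]1.CN(C)C(=O)[CH:8]=[CH2:6]>>CN(C)C(=O)[C@@H:8]1[CH2:9][N:4]2CCC(=O)[N:3]2[CH2:6]1`. What happens to the bonds? C9-C8 forms and N3-C6 forms, in the same step. C9-N4 drops to a single bond, and C8-C6 drops to a single bond. Where does that leave the group? Directly on an atom that gains a bond.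

That leaves you with some open questions. How high is the barrier in each member? Does C9-C8, right at the group, come along differently from N3-C6? How evenly do the two new bonds grow? And where does each reaction end?

Begin with the barrier. The setting, unless another is named: electronic energy, ωB97M-V/def2-TZVP//B3LYP-D3(BJ)/def2-SVP, the gas phase, with a barrier measured from the separated molecules. The calculation finds that from the dimethylcarbamoyl member to the propyl member the barrier in electronic energy above the separated molecules at ωB97M-V/def2-TZVP//B3LYP-D3(BJ)/def2-SVP in the gas phase goes up by 3.3 kcal/mol, from 7.6 kcal/mol to 10.9 kcal/mol.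

Now step inside the transition states. The propyl member's is exo; the dimethylcarbamoyl member's is exo, with the carbonyl of that group s-trans to the reacting C8-C6 double bond. Take C9-C8, the new bond on the carbon that carries the group, and then N3-C6: how far has each come? Bond orders are Wiberg bond orders in the IAO basis, at B3LYP-D3(BJ)/def2-SVP. The two members are about the same in the mean share of their change in bond order that the two forming bonds have made, the share of its change in bond order that C9-C8 has made and the share of its change in bond order that N3-C6 has made, all at the transition state. Where on the path do these saddle points stand? The transition state is early in both members.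

How evenly do the two bonds change, then? Look at the synchronicity: the synchronicity at the transition state of the propyl member, 0.86, is smaller than that at the transition state of the dimethylcarbamoyl member, 0.93.

Now the end of the path. Does the group on C8 touch the energy of the products? In the calculation, the reaction energy in electronic energy between the separate, relaxed molecules of the two sides at ωB97M-V/def2-TZVP//B3LYP-D3(BJ)/def2-SVP in the gas phase for the dimethylcarbamoyl member, -45.2 kcal/mol, and that for the propyl member, -45.2 kcal/mol, are about the same.

Finally, set a second pair of barriers beside that opening pair: the barrier in electronic energy above the separated molecules at B3LYP-D3(BJ)/def2-SVP in the gas phase for the dimethylcarbamoyl member, 3.5 kcal/mol, is lower than that for the propyl member, 6.7 kcal/mol.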